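What do the drawn structures show? The first reactant, `O[CH3:7]`, has C7 bearing a hydroxyl group and H7. The second, `C[C:9]([N:2]=[C:3]=N)=[CH2:1]`, has a methylene end C1 double-bonded to C9. C9 carries a methyl group and N2, and N2 is double-bonded to C3, whose other neighbour is a terminal nitrogen with its hydrogen.

Which bonds must change to give `[H]/N=[C:3](\[N:2]=[C:9](C)[CH3:1])[CH2:7]O`? C7-H7 breaks, C1-H7 forms and C7-C3 forms. As drawn, C1-C9 drops to a single bond, C9-N2 rises to a double bond and C3-N2 drops to a single bond. The reacting atoms C7, H7, C1, C9, N2 and C3 make a ring of six at the saddle point.

What would one expect from the structures alone? The forecaster reasoned that the carbon-hydrogen bond to be broken has only slight help from the neighbouring oxygen, so the barrier should be high. It thought that the carbon of the cumulated unit attracts electrons and that the oxygen lone pair should steady C7, which should ease the cost somewhat. The forecaster argued that bending at C3 would add to the cost again. Because the product should be the more stable side, the forecaster expected H7 to lie closer to C7 than to C1. The forecaster assumed that a breaking bond tends to give up bond order more than a forming one takes it up, so it expected C7-H7 to be further along than C1-H7.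

The RGD1 data set gives the saddle point and the energies: electronic energies at B3LYP-D3/TZVP in the gas phase, each side as the set optimised it, each molecule on its own. Ours, on the set's geometries, are the bond orders (Wiberg, IAO basis) and the IAO charges, at B3LYP-D3(BJ)/def2-SVP. The set assigned the saddle point to this reaction with a trained classifier, and it reports no path followed from it at a DFT level.

Where do the atoms stand at the saddle point? The optimised structure has C1-H7 at 1.31 Å and C7-C3 at 2.37 Å and C7-H7 at 1.52 Å at the transition state. The guess that H7 would lie closer to C7 than to C1 did not hold. For the forming bond to hydrogen, the forecast of 1.45 Å for C1-H7 came out 0.14 Å too long, which counts as a hit. The forecast of 1.33 Å for C7-H7 came out 0.19 Å too short.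

How far has each bond come? In shares of bond order, C7-H7 has made 62% of its change in bond order, and C1-H7 has made 56% of its change in bond order. On these two bonds to H7: the blind forecast that C7-H7 would be further along than C1-H7 at the transition state has the numbers leaning in its favour: they put C7-H7 ahead, though not by enough on every measure for a firm call. The carbon-carbon bond is another matter: C7-C3 has made 31% of its change in bond order at the transition state, and at the transition state, C7-C3 is less advanced than C1-H7. As a whole, the saddle point is central.

How high is the climb? The calculation finds a barrier above the separate reactants that comes to 52.3 kcal/mol. The blind forecast of 58.0 kcal/mol for the barrier came out 5.7 kcal/mol too high.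

How do the two sides compare? The step comes with a reaction energy of -21.6 kcal/mol. The way back faces a reverse barrier of 73.9 kcal/mol above the product.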